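`C[C@@H:4]1[C:7](=O)[CH:5]=[C:9]1c1ccncc1`

Let us read the drawing first. C4 carries the methyl group and one hydrogen, C9 carries the pyridyl ring, C7 carries the carbonyl oxygen, and C5 carries one hydrogen. These four carbons form a four-membered ring, with the ring double bond between C5 and C9 and the carbonyl carbon C7 bonded to both C5 and C4. The reaction we have on the board is `C[C@@H:4]1[C:7](=O)[CH:5]=[C:9]1c1ccncc1>>C/[CH:4]=[C:9](/c1ccncc1)[CH:5]=[C:7]=O`. As drawn, from left to right, this step is an electrocyclic ring opening of a cyclobutenone to a vinylketene.

The one bond that breaks is C7-C4. C5-C9 drops to a single bond, C9-C4 rises to a double bond, and C7-C5 rises to a double bond, so that C5, C7 and the oxygen make up the ketene unit.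

Now what should we expect from these structures alone? The forecaster reasoned that the sigma bond would break while the pi system would reorganise in a single motion, and it concluded that the path would run in one stage with no intermediate. The forecaster judged that neither substituent would polarise the system strongly, so it expected a barrier of the usual height for such ring openings. The forecaster assumed that the vinylketene would lie above the cyclobutenone in energy, so it expected a transition state roughly midway along the path. It concluded that this position would be central.

Now we turn to the calculation, and one convention comes first: energies are given in electronic energy at B3LYP-D3(BJ)/def2-SVP in the gas phase, unless something else is named, and a barrier is counted from the minimum at the reactant end of the path. For the bonds, by bond order is meant the Wiberg bond order in the IAO basis, by charge the IAO charge.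

The bond to look at is C7-C4. At 22% of the stretch of the path in which the bonds change the electronic energy at B3LYP-D3(BJ)/def2-SVP in the gas phase is 19.1 kcal/mol above the minimum at the reactant end of the path, with C7-C4 at 1.83 Å (bond order 0.73). Where does the transition state lie? The transition state lies at 52% of the stretch of the path in which the bonds change. And C7-C4 on that stretch? C7-C4 is half changed at 47% of that stretch. The blind forecast that the transition state would be central holds: judged by how far the bond change has come at the transition state, 58% (under 40% early, over 60% late), the transition state is central; the per cent of the stretch says where it lies on the way, which is another measure.

How high does the saddle point stand? The calculation gives a barrier of 31.3 kcal/mol in electronic energy above the minimum at the reactant end of the path at ωB97M-V/def2-TZVP//B3LYP-D3(BJ)/def2-SVP in the gas phase. The path itself shows a barrier of 28.4 kcal/mol in electronic energy above the minimum at the reactant end of the path at B3LYP-D3(BJ)/def2-SVP in the gas phase. The blind forecast of 29.0 kcal/mol for the barrier in electronic energy above the minimum at the reactant end of the path at B3LYP-D3(BJ)/def2-SVP in the gas phase lies 0.6 kcal/mol over the calculated value and counts as a hit.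

Next, the shape of the whole profile. The blind forecast that the path would run in one stage holds: the path runs in one stage.

We look at C7-C4 once more. At 96% of the stretch of the path in which the bonds change the electronic energy at B3LYP-D3(BJ)/def2-SVP in the gas phase is 16.4 kcal/mol above the minimum at the reactant end of the path, with C7-C4 at 2.49 Å (bond order 0.11). The point at 96% of that stretch is not the path's end: its energy stands 17.1 kcal/mol above the minimum at the product end of the path. The calculation finds a -0.7 kcal/mol reaction energy in electronic energy between the minima at the two ends of the path at B3LYP-D3(BJ)/def2-SVP in the gas phase.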